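What barrier does this step have, and how much of that number depends on the kind of calculation?

Start with the groups on the reacting atoms, as drawn in `C=[CH:1][N:4](N)N[CH:2]=[O:9]>>C=[CH:1][O:9][C@@H:2]1N[N:4]1N`. N4 is the middle atom of a chain of three nitrogens. On one side it bears an amino group, and on the other a nitrogen with one hydrogen, which carries the formyl group. Its third substituent is the vinyl group, attached through C1, and the other carbon of that group is a methylene end. C2 is the formyl carbon, with one hydrogen and a double bond to O9. Steps of two public data sets, computed anew, with the same pattern of forming, breaking and order-changing bonds between the same elements make up its class.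

The reactant `C=[CH:1][N:4](N)N[CH:2]=[O:9]` is an open chain and holds no ring. Two bonds form in this step and one breaks. N4-C1 breaks, which detaches the vinyl group from the nitrogen chain. C1-O9 forms, so the vinyl group ends up on oxygen. N4-C2 forms, joining the middle nitrogen of the chain to the formyl carbon. C2-O9 drops to a single bond. At the saddle point the reacting atoms C1, N4, C2 and O9 form a ring of four atoms.

The product `C=[CH:1][O:9][C@@H:2]1N[N:4]1N` has a new three-membered ring made of C2, N4 and the nitrogen that lay between them in the chain. C2 now bears its hydrogen, both ring nitrogens and O9, and it is drawn with one definite configuration. O9 now links C2 to the vinyl group, and N4 bears the amino group beside its two ring bonds.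

Geometries from B3LYP-D3(BJ)/def2-SVP; on them electronic energies in the gas phase, barriers from the minimum at the reactant end of the path. 90.8 kcal/mol at M06-2X/def2-TZVP, 90.9 kcal/mol at ωB97M-V/def2-TZVP: this step's barrier moves by +0.1 kcal/mol between the two. Over 96 steps of the class, computed alike, that change has a median of -0.6 kcal/mol; its middle eight tenths run from -2.4 kcal/mol to +0.5 kcal/mol: this step lies inside that span. In eight of ten or more of these steps the class's median, added to the barrier at M06-2X/def2-TZVP, gave the barrier at ωB97M-V/def2-TZVP to within 1.8 kcal/mol: on a next step of the class computed alike allow for that much. On this step itself 90.8 kcal/mol with the median added gives 90.2 kcal/mol, 0.7 kcal/mol from the 90.9 kcal/mol at ωB97M-V/def2-TZVP: within that allowance; without the median added the miss is 0.1 kcal/mol; this step is one of the 96 steps counted.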